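In the reaction `c1coc(/[CH:2]=[CH:5]/[CH2:1][B:9]2OCCO2)c1>>c1coc([C@H:2]([CH:5]=[CH2:1])[B:9]2OCCO2)c1`, the boron atom B9 stands on the methylene carbon C1 and belongs to a five-membered ring with two oxygen atoms, while C2 bears the furan ring and is joined to C5 by the alkene. As drawn, from left to right, this step is a 1,3-borotropic shift of an allylboron compound. On the product side B9 stands on C2, and C1 and C5 make up a terminal vinyl group. B9-C2 forms and B9-C1 breaks. C1-C5 rises to a double bond and C5-C2 drops to a single bond.

The forecaster pictured B9 partly bonded to both C1 and C2 at the transition state, with the C1-C5-C2 unit as a delocalised allyl fragment. It reasoned that lone pairs of the two oxygens should donate into the empty boron orbital and blunt its pull on the alkene, which would push the barrier above that of an alkyl-substituted boron. It expected the furan ring on C2 to help by delocalising the partial positive charge developing there. For the overall change, the forecaster reasoned that the product would lose the conjugation of the alkene with the furan ring and would trade a disubstituted alkene for a monosubstituted one, which should cost energy. It expected partial compensation from boron next to the furan ring through overlap of the carbon-boron bond with the ring's pi system. It judged that the lost conjugation would outweigh this gain, and it expected the step to be uphill.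

The level is ωB97M-V/def2-TZVP//B3LYP-D3(BJ)/def2-SVP in the gas phase and the energies are given in electronic energy, unless something else is named; a barrier is counted from the reactant at its lowest located minimum. The calculation assigns this saddle point a barrier in electronic energy above the reactant at its lowest located minimum at ωB97M-V/def2-TZVP//B3LYP-D3(BJ)/def2-SVP in the gas phase that comes to 42.0 kcal/mol. The blind forecast of 27.0 kcal/mol for the barrier in electronic energy above the reactant at its lowest located minimum at ωB97M-V/def2-TZVP//B3LYP-D3(BJ)/def2-SVP in the gas phase was 15.0 kcal/mol too low. The path itself offers a second starting point, with a barrier in electronic energy above the minimum at the reactant end of the path at ωB97M-V/def2-TZVP//B3LYP-D3(BJ)/def2-SVP in the gas phase that comes to 42.0 kcal/mol.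

Now the level of theory. With the saddle point and the minima on both sides kept as optimised at B3LYP-D3(BJ)/def2-SVP, the barrier in electronic energy above the reactant at its lowest located minimum in the gas phase comes to 43.6 kcal/mol at B3LYP-D3(BJ)/def2-SVP, 44.9 kcal/mol at B3LYP-D3(BJ)/6-31G(d), 40.4 kcal/mol at M06-2X/6-311+G(d,p), 43.3 kcal/mol at ωB97X-D/def2-TZVP and 42.0 kcal/mol at ωB97M-V/def2-TZVP. Taking the alternatives in turn, set against B3LYP-D3(BJ)/def2-SVP, B3LYP-D3(BJ)/6-31G(d)//B3LYP-D3(BJ)/def2-SVP raises the barrier, counted from the reactant at its lowest located minimum, by 1.3 kcal/mol, both in electronic energy in the gas phase. Next, set against B3LYP-D3(BJ)/def2-SVP, M06-2X/6-311+G(d,p)//B3LYP-D3(BJ)/def2-SVP lowers the barrier, counted from the reactant at its lowest located minimum, by 3.2 kcal/mol, both in electronic energy in the gas phase. Finally, set against B3LYP-D3(BJ)/def2-SVP, ωB97X-D/def2-TZVP//B3LYP-D3(BJ)/def2-SVP moves the barrier, counted from the reactant at its lowest located minimum, by 0.3 kcal/mol, which counts as about the same, both in electronic energy in the gas phase.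

The step closes with a 6.2 kcal/mol reaction energy in electronic energy between the minima at the two ends of the path at ωB97M-V/def2-TZVP//B3LYP-D3(BJ)/def2-SVP in the gas phase. The geometry's own level records an 8.6 kcal/mol reaction energy in electronic energy between the minima at the two ends of the path at B3LYP-D3(BJ)/def2-SVP in the gas phase. The two sides show a 5.5 kcal/mol reaction energy in electronic energy between the separate, relaxed molecules of the two sides at ωB97M-V/def2-TZVP//B3LYP-D3(BJ)/def2-SVP in the gas phase. The blind forecast of 5.0 kcal/mol for the reaction energy in electronic energy between the separate, relaxed molecules of the two sides at ωB97M-V/def2-TZVP//B3LYP-D3(BJ)/def2-SVP in the gas phase was 0.5 kcal/mol too low, which counts as a hit.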